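`O=[C:2]=[CH:7]Br.c1csc([CH:1]=[O:6])c1`

C7-C1 and C2-O6 have to be made, and C7-C2 and C1-O6 have to go from double to single bonds: what does that take in `O=[C:2]=[CH:7]Br.c1csc([CH:1]=[O:6])c1>>O=[C:2]1[C@@H:7](Br)[C@@H:1](c2cccs2)[O:6]1`, and where does the barrier of this step stand among steps of its class? The step drawn here, read from left to right, is a [2+2] cycloaddition of a ketene with a carbonyl compound to a beta-lactone.

The ketene `O=[C:2]=[CH:7]Br` is bromoketene. C2 is the central carbon of its cumulated chain, double-bonded to the oxygen on one side and to C7 on the other, and C7 carries one bromine atom and one hydrogen atom. The carbonyl compound `[O:6]=[CH:1]c1cccs1` is an aldehyde. C1 carries one hydrogen atom, is double-bonded to O6, and is attached to a thiophene ring at the ring carbon next to sulfur. That ring has five atoms, four carbons and one sulfur, and none of its bonds changes in this step.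

Two bonds form. C7-C1 is a new carbon-carbon bond, joining the bromine-bearing carbon of the ketene to the aldehyde carbon. C2-O6 is a new carbon-oxygen bond, joining the central ketene carbon to the aldehyde oxygen. C7-C2 drops to a single bond, and C1-O6 drops to a single bond. Every atom of both reactants stays in the one product.

The product `O=[C:2]1[O:6][C@H:1](c2cccs2)[C@@H:7]1Br` holds a new four-membered ring of three carbons and one oxygen. In it C2 is a lactone carbonyl carbon bound to O6, C7 bears the bromine and a hydrogen, and C1 bears the thienyl group and a hydrogen. C7 and C1 are drawn as stereocentres, each with a defined configuration.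

Electronic energies in the gas phase, barriers from the separated molecules; both levels on geometries from B3LYP-D3(BJ)/def2-SVP. At B3LYP-D3(BJ)/def2-SVP this step's barrier is 13.0 kcal/mol, at ωB97M-V/def2-TZVP 20.6 kcal/mol: a move by +7.6 kcal/mol. For that change the class's median is +4.8 kcal/mol over 357 steps computed alike; eight of ten lie between +3.5 kcal/mol and +6.6 kcal/mol; this step lies over the upper end of that span. What to allow for on a next step of this class computed alike: 1.8 kcal/mol around the barrier at B3LYP-D3(BJ)/def2-SVP with the class's median added, as in eight of ten or more of these steps. For this step the sum did not come within the allowance: 17.8 kcal/mol, 2.8 kcal/mol from its barrier at ωB97M-V/def2-TZVP.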